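`CC/N=[C:3](\[OH:6])[CH2:9]C`

How does this molecule split in two, and what should I allow for on the barrier of a step like it?

Let us begin with what sits on the reacting atoms. C3 has three neighbours: a hydroxyl group built from O6 and H6, an ethyl group attached through its methylene carbon C9, and a nitrogen joined to C3 by a double bond. That nitrogen bears a second ethyl group, and no bond of that group changes. Nothing in the drawing carries a formal charge. The step as drawn is `CC/N=[C:3](\[OH:6])[CH2:9]C>>C[CH3:9].CCN=[C:3]=[O:6]`. Its class: steps of two public data sets, computed anew, in which bonds between the same elements form, break and change their order in the same pattern.

Now take the named atoms in turn. H6 starts on O6, and C9 starts on C3, with a methyl group and two hydrogens as its other neighbours. One molecule goes in and two come out, and the cut runs through C9-C3, which breaks. O6-H6 breaks as well, and H6 passes to C9, where C9-H6 forms. C3-O6 rises to a double bond. At the saddle point, C3, O6, H6 and C9 form a ring of four atoms. The carbon-nitrogen double bond is drawn the same on both sides, and the methyl group stays attached to C9. What is new on the right is this: C9 now bears the former H6 and belongs to ethane, while C3, in ethyl isocyanate, bears O6 by a double bond and the nitrogen by a double bond, with no other neighbour.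

Barriers from the minimum at the reactant end of the path, in electronic energy, in the gas phase, on geometries optimised at B3LYP-D3(BJ)/def2-SVP. The barrier of this step: 78.2 kcal/mol at B3LYP/def2-SVP; 78.2 kcal/mol at B3LYP-D3(BJ)/def2-SVP; the move, 0.0 kcal/mol. That move has a median of 0.0 kcal/mol in its class (194 steps computed alike) and runs from -0.4 kcal/mol to +0.4 kcal/mol in eight of ten: this step lies inside that span. The class's median move, 0.0 kcal/mol, is small: what counts on a next step of this class computed alike is the allowance: the barrier at B3LYP/def2-SVP with the median added came within 0.4 kcal/mol of the barrier at B3LYP-D3(BJ)/def2-SVP in eight of ten or more of these steps. For this step the sum is 78.2 kcal/mol and the barrier at B3LYP-D3(BJ)/def2-SVP 78.2 kcal/mol: 0.0 kcal/mol apart, within the allowance; with nothing added the two barriers lie 0.0 kcal/mol apart; this step is itself among the 194 steps counted.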